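This case opens with the frontier orbital energies of two molecules: partner A is `[CH:6]#[C:7]Cc1cccc(Cl)c1`, which bears C6 and C7, and partner B is `C[S:5][OH:1]`, which bears O1, H1 and S5. The calculation places the HOMO of partner A at -6.8 eV at B3LYP-D3(BJ)/def2-SVP, beside the LUMO of partner A at -0.7 eV at B3LYP-D3(BJ)/def2-SVP. Partner B has the HOMO of partner B at -6.1 eV at B3LYP-D3(BJ)/def2-SVP, beside the LUMO of partner B at -0.1 eV at B3LYP-D3(BJ)/def2-SVP. Which pairing of an occupied with an empty orbital lies closer in energy? The gap from the HOMO of partner A to the LUMO of partner B at B3LYP-D3(BJ)/def2-SVP, 6.7 eV, is larger than the gap from the HOMO of partner B to the LUMO of partner A at B3LYP-D3(BJ)/def2-SVP, 5.4 eV.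

These orbitals belong to the separate molecules. What the two molecules do is drawn as `Clc1cccc(C[C:7]#[CH:6])c1.C[S:5][OH:1]>>C[S@@:5](/[CH:6]=[CH:7]/Cc1cccc(Cl)c1)=[O:1]`. As drawn, from left to right, this step is a syn addition of a sulfenic acid to an alkyne over five centres, giving the vinyl sulfoxide.

The drawing fixes the atoms in play. In partner A, C6 is the terminal alkyne carbon and still carries its own hydrogen, while C7 bears the methylene group that leads to the benzene ring with its chlorine. In partner B, S5 carries a methyl group and O1, and O1 carries H1. On the product side, S5 is joined to C6, C7 carries the former H1, a double bond joins C6 and C7, and the S5-O1 single bond has become a double bond. Two bonds form, C7-H1 and C6-S5, and one breaks, O1-H1. All three changes belong to the same step. How long are these bonds at the saddle point, how far has each come, and does H1 leave O1 as it arrives at C7, or does one of these two events run ahead of the other?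

The optimised saddle point has lengths of 1.45 Å for C7-H1 and 2.35 Å for C6-S5 and 1.16 Å for O1-H1 at the transition state. The two forming bonds end the path with C7-H1 at 1.10 Å at the product end of the path and C6-S5 at 1.81 Å. The breaking bond sets out from O1-H1 at 0.98 Å at the reactant end of the path.

Lengths alone leave the progress of each bond open, and bond orders address it. By bond order is meant the Wiberg bond order in the IAO basis, by charge the IAO charge, at B3LYP-D3(BJ)/def2-SVP. C7-H1 has made 37% of its change in bond order at the transition state, and O1-H1 has made 38% of its change in bond order. At the transition state, O1-H1 and C7-H1 are about equally far along, and along the path O1-H1 and C7-H1 change together. For the bond to sulfur, C6-S5 has made 46% of its change in bond order at the transition state. On average the three forming and breaking bonds stand at 40% of their change in bond order, and the calculation assigns a synchronicity of 0.93 at the transition state. The saddle point is central, and along the path the bonds change in one stage.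

Which partner gives electrons on the way to this structure? Partner B has given up 0.17 e of charge at the transition state, and partner A has taken up 0.17 e of charge at the transition state. What happens at sulfur itself? The path has S5 with a charge of 0.33 e at the reactant end of the path and S5 with a charge of 0.63 e at the transition state.

How high is the saddle point? Barriers are counted from the separated molecules; unless something else is named they are given in electronic energy, in the gas phase, at ωB97M-V/def2-TZVP//B3LYP-D3(BJ)/def2-SVP. The climb comes out as a 15.5 kcal/mol barrier at ωB97M-V/def2-TZVP//B3LYP-D3(BJ)/def2-SVP in the gas phase, in electronic energy, above the separated molecules.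

What does it cost to bend each partner into shape? The electronic distortion energy of partner A at B3LYP-D3(BJ)/def2-SVP in the gas phase, 18.6 kcal/mol, and that of partner B, 19.0 kcal/mol, are about the same. A separate account sets that cost against the attraction between the bent partners: the 18.6 kcal/mol of electronic energy to distort partner A, the 19.0 kcal/mol of electronic energy to distort partner B and the electronic interaction energy of -28.9 kcal/mol between them add up to the barrier of 8.7 kcal/mol in electronic energy above the separated molecules at B3LYP-D3(BJ)/def2-SVP in the gas phase.

Where does the step end? The product lies at a reaction energy of -32.5 kcal/mol at ωB97M-V/def2-TZVP//B3LYP-D3(BJ)/def2-SVP in the gas phase, in electronic energy, between the separate, relaxed molecules of the two sides.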